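`COC(=O)[C:9]#[N+:2][S-:5].C[C:8]1=[CH:6]C1`

Notes on this step. Two bonds have to be made, C9-C8 and S5-C6, and the drawing has no bond that breaks. C8-C6 drops to a single bond, and C9-N2 is drawn triple on the left and double on the right. The reaction as drawn: `COC(=O)[C:9]#[N+:2][S-:5].C[C:8]1=[CH:6]C1>>COC(=O)[C:9]1=[N:2][S:5][C@@H:6]2C[C@:8]12C`.

The step drawn here, read from left to right, is a 1,3-dipolar cycloaddition of a nitrile sulfide to an alkene.

Reading the partners. The first one is `COC(=O)[C:9]#[N+:2][S-:5]`. Its chain runs from the ester group through C9 to N2 and on to S5, with a formal plus charge on N2 and a formal minus charge on S5. N2 has only C9 and S5 as neighbours, S5 is bonded to N2 alone, and the ester carbon is the only other neighbour of C9. The second partner is a three-membered ring with one double bond: `C[C:8]1=[CH:6]C1`. That double bond is C8-C6. C8 carries the methyl group, C6 carries one hydrogen, and the third ring atom is a methylene carbon.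

C9 bonds to C8 and S5 bonds to C6, so a ring closes through N2. The product `COC(=O)[C:9]1=[N:2][S:5][C@@H:6]2C[C@:8]12C` has a five-membered ring fused to the three-membered ring. In it, C8 has four carbon neighbours: C9, C6, the methylene carbon and the methyl carbon. C6 has S5, C8, the methylene carbon and its hydrogen. S5 now has two neighbours, N2 and C6, and the ester group is still on C9.

Conventions first: energies are given in electronic energy at B3LYP-D3(BJ)/def2-SVP in the gas phase, unless something else is named, and a barrier is counted from the complex of the two partners. Also, bond orders are Wiberg bond orders in the IAO basis and charges are IAO charges.

Along the path the bonds change in one stage. Where does the transition state lie? The transition state comes at 21% of the stretch of the path in which the bonds change. And how far have the bond changes come there? Judged by how far the bond changes have come at the transition state, 18% on average (under 40% early, over 60% late), the transition state is early; the per cent of the stretch says where it lies on the way, which is another measure. How high is that saddle point? The calculation finds a barrier of 10.0 kcal/mol in electronic energy above the complex of the two partners at B3LYP-D3(BJ)/def2-SVP in the gas phase. Beside it stands a barrier of 11.8 kcal/mol in electronic energy above the complex of the two partners at ωB97M-V/def2-TZVP//B3LYP-D3(BJ)/def2-SVP in the gas phase.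

Now to C9-C8 and S5-C6, the two new bonds. At 25% of the stretch of the path in which the bonds change the electronic energy at B3LYP-D3(BJ)/def2-SVP in the gas phase is 9.7 kcal/mol above the complex of the two partners, with C9-C8 at 2.34 Å (bond order 0.24), S5-C6 at 2.83 Å (0.22).

Once more C9-C8 and S5-C6, at the other side of the stretch. At 98% of that stretch the energy is -53.7 kcal/mol, with C9-C8 at 1.54 Å (bond order 0.97), S5-C6 at 2.07 Å (0.89). The point at 98% of that stretch is not the path's end: its energy stands 11.6 kcal/mol above the minimum at the product end of the path. The calculation puts the step at a -65.3 kcal/mol reaction energy in electronic energy between the minima at the two ends of the path at B3LYP-D3(BJ)/def2-SVP in the gas phase. With the geometries unchanged, a better level, ωB97M-V/def2-TZVP, gives this step a reaction energy of -77.3 kcal/mol.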